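Notes to self, path walk for the rearrangement of `CC(C)(C)O[C@H:4]([CH2:8][CH:3]=[CH2:1])[CH:2]=[CH2:7]` into `CC(C)(C)O/[CH:4]=[CH:2]\[CH2:7][CH2:1][CH:3]=[CH2:8]`.

Start at the reactant end, everything still as drawn. C4 is the carbon that carries the tert-butoxy oxygen. It holds two carbon arms. One is a vinyl group, C2 double-bonded to C7. The other is an allyl group, C8 as the methylene, then C3 double-bonded to C1. Going round gives the chain C7, C2, C4, C8, C3, C1, with both ends being terminal alkene carbons.

Now the product as drawn. C1-C7 forms, joining those two ends. C8-C4 breaks, which cuts the link in the middle of the chain. The double bonds relocate around them. C4-C2 rises to a double bond, and C4 still carries the oxygen, so the product is an enol ether. C3-C8 rises to a double bond and becomes the new terminal alkene. C2-C7 drops to a single bond, and C1-C3 drops to a single bond. In the calculation the reacting atoms form a ring of six atoms at the transition state, and its shape is a chair.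

Questions to carry along the path. Where in the stretch of bond change does the transition state lie? Do the bonds change in one go, or in separate stages? How high is the barrier?

Conventions, so I do not mix things up when I reread this: the charges are IAO charges and the bond orders are of Wiberg's kind, in the IAO basis. Also, what follows is electronic energy at B3LYP-D3(BJ)/def2-SVP in the gas phase wherever nothing else is named, with each barrier counted from the minimum at the reactant end of the path.

Opening point to look at is near the start of the stretch, with an eye on the gap between the two alkene ends and on the link at C4. There, 5% into the stretch of the path in which the bonds change, the electronic energy at B3LYP-D3(BJ)/def2-SVP in the gas phase stands at 12.8 kcal/mol above the minimum at the reactant end of the path; C1-C7 is 2.60 Å long (bond order 0.06), C8-C4 is 1.62 Å long (0.90).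

Next thing to check is the location of the top. According to the computed path, the transition state lies at 50% of the stretch of the path in which the bonds change. In addition, judged by how far the bond changes have come, the transition state is central.

On the question of stages, along the path the bonds change in one stage. For the two sigma bonds individually, C1-C7 reaches half of its change at 56% of the stretch of the path in which the bonds change, and C8-C4 reaches half of its change at 47% of that stretch.

Now the height. The path's own level yields a 31.6 kcal/mol barrier in electronic energy above the minimum at the reactant end of the path at B3LYP-D3(BJ)/def2-SVP in the gas phase. A single-point energy on the same geometries yields a 37.9 kcal/mol barrier in electronic energy above the minimum at the reactant end of the path at ωB97M-V/def2-TZVP//B3LYP-D3(BJ)/def2-SVP in the gas phase.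

Final stop is close to the product end, same two distances to watch, plus the energy that remains there. On that side, 97% into the stretch of the path in which the bonds change, the electronic energy at B3LYP-D3(BJ)/def2-SVP in the gas phase stands at 8.8 kcal/mol above the minimum at the reactant end of the path; C1-C7 is 1.64 Å long (bond order 0.92), C8-C4 is 2.57 Å long (0.05).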